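What is the barrier of the step `c1cccc2c1sc(N/N=C/[C:4](=O)[O-:1])n2.[CH2:6]([Br:9])c1ccc(cc1)F>>c1c([CH2:6][O:1][C:4](=O)/C=N/Nc2sc3ccccc3n2)ccc(c1)F.[Br-:9]`, and how long are O1-C6 and C6-Br9 in the transition structure?

On seeing the structures the forecaster pictured O1 attacking C6 from the side opposite the bromine. The forecaster reasoned that the carboxylate would be a weakened nucleophile since its charge would be shared over two oxygens and drawn on by the neighbouring imine carbon. It thought the hydrazone and benzothiazole system might also pull some charge away. All of this should push the barrier up. Against this, the benzylic centre should be a favourable electrophile because the ring would stabilise the transition state, and bromide should be a good leaving group. The para fluorine should matter little, since its inductive pull and its donation would roughly cancel. The forecaster reasoned that part of the barrier would come from losing favourable contacts between the partners on reorganising. The forecaster weighed these factors and fixed a figure for the barrier. The forecaster expected the step to release energy, since a strong carbon-oxygen bond would form and a stabilised bromide would depart. For the lengths, the forecaster expected C6-Br9 to be stretched beyond its normal length and O1-C6 to remain clearly longer than a finished ester single bond.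

As drawn, the step is an SN2 attack on an alkyl halide by a carboxylate. As drawn, the substrate carries O1 on C4, and the fluorobenzyl bromide carries Br9 on C6. The step has one bond forming, O1-C6, and one breaking, C6-Br9. In the product C4 bears O1, O1 is bonded to C6, and Br9 stands alone as bromide.

The origin of both geometries and energies is the neural network potential OrbMol v2. Barriers start from the partners' complex, as gas-phase electronic energy, if nothing else is said. The calculation finds a barrier of 14.1 kcal/mol. The blind forecast of 12.0 kcal/mol for the barrier ended up 2.1 kcal/mol too low. The path began from a single initial conformer.

Now the bonding at the saddle point. Wiberg bond orders and charges were computed with GFN2-xTB. The two changing bonds show a bond order of 0.30 for O1-C6 in the transition state and a bond order of 0.48 for C6-Br9. Within the carboxylate group, the same structure has a bond order of 1.36 for C4-O1. Between the two partners, the substrate has given up charge at the saddle point, and the fluorobenzyl bromide has taken up charge at the transition state.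

The lengths come next. The reactant side shows a C6-Br9 length of 1.98 Å at the reactant end, and the saddle point has C6-Br9 of length 2.50 Å at the saddle. The forecast of 2.38 Å for C6-Br9 ended up 0.12 Å too short. For the new bond, the product side shows O1-C6 of length 1.46 Å at the path's product end, and the saddle point has O1-C6 of length 2.04 Å at the saddle. The guess of 2.03 Å for O1-C6 lay 0.01 Å too short. The potential was fitted to ωB97M-V/def2-TZVPD.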